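`COC(=O)c1ccc([N+:1]([CH-:9][CH:5]=[CH2:8])=[CH2:7])cc1`

One new bond has to be made, C7-C8, and none has to be broken, in the reaction as drawn: `COC(=O)c1ccc([N+:1]([CH-:9][CH:5]=[CH2:8])=[CH2:7])cc1>>COC(=O)c1ccc([N:1]2[CH:9]=[CH:5][CH2:8][CH2:7]2)cc1`. That count deserves checking, atom by atom. In the reactant, N1 carries the benzene ring with its ester group, a double bond to the methylene end C7 and a single bond to C9. N1 holds the formal positive charge and C9 the formal negative one. C9 is bonded to C5, and C5 carries a double bond to the methylene end C8. As drawn, from left to right, this step is a 1,5-electrocyclisation of a C-vinyl azomethine ylide. The product, `COC(=O)c1ccc([N:1]2[CH:9]=[CH:5][CH2:8][CH2:7]2)cc1`, holds a five-membered ring and no formal charge. Its ring runs N1, C9, C5, C8, C7 and back to N1. So C7 and C8, the two methylene ends, are the atoms that meet. The drawing also demands this: C5-C8 drops to a single bond, C9-C5 rises to a double bond, N1-C7 drops to a single bond. The ester group and the benzene ring are drawn alike on both sides.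

A drawing gives no energies and no distances, and a sceptic accepts none unasked. Every claim from here on needs its terms: the level is B3LYP-D3(BJ)/def2-SVP in the gas phase and the energies are given in electronic energy, unless something else is named; a barrier is counted from the minimum at the reactant end of the path. For the bonds, bond orders are Wiberg bond orders in the IAO basis and charges are IAO charges. The path runs in one stage.

Take C7-C8, the bond in question: what length and bond order does it have on the way to the transition state? At 24% of the stretch of the path in which the bonds change the electronic energy at B3LYP-D3(BJ)/def2-SVP in the gas phase is 7.8 kcal/mol above the minimum at the reactant end of the path, with C7-C8 at 2.60 Å (bond order 0.34). Where does the transition state lie? The transition state lies at 34% of the stretch of the path in which the bonds change. How high is the barrier there? The calculation finds an 8.4 kcal/mol barrier in electronic energy above the minimum at the reactant end of the path at B3LYP-D3(BJ)/def2-SVP in the gas phase. Beside it stands an 8.0 kcal/mol barrier in electronic energy above the minimum at the reactant end of the path at ωB97M-V/def2-TZVP//B3LYP-D3(BJ)/def2-SVP in the gas phase. How far has the bond change come at the transition state? Judged by how far the bond change has come at the transition state, 30% (under 40% early, over 60% late), the transition state is early; the per cent of the stretch says where it lies on the way, which is another measure.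

Where on the path does C7-C8 pass the middle of its change? C7-C8 reaches half of its change at 48% of the stretch of the path in which the bonds change. Ask the same bond again, past that point: what length and bond order does C7-C8 show now? At 97% of the stretch of the path in which the bonds change the electronic energy at B3LYP-D3(BJ)/def2-SVP in the gas phase is 29.1 kcal/mol below the minimum at the reactant end of the path, with C7-C8 at 1.77 Å (bond order 0.96). At 97% of that stretch the path is not yet at its end: the energy there lies 16.3 kcal/mol above the minimum at the product end of the path. The step as drawn carries a -45.4 kcal/mol reaction energy in electronic energy between the minima at the two ends of the path at B3LYP-D3(BJ)/def2-SVP in the gas phase.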